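`C[C:3](C)=[S+:7][O-:5].N#Cc1cccc([C:9]#[CH:6])c1`

Ring to keep in mind: at the transition state the reacting atoms form a ring of five atoms, C3, S7, O5, C6 and C9. The partner `C[C:3](C)=[S+:7][O-:5]` brings C3, S7 and O5. C3 carries two methyl groups and is double-bonded to S7, and S7 carries O5. C9 and C6 are the two carbons of the triple bond in the other partner, with a hydrogen on C6 and an aryl group on C9. In the product, C3-C9 and O5-C6 are new bonds, and C3-S7 drops to a single bond. C9-C6 is triple as drawn on the left and double as drawn on the right.

The one change is that aryl group. In one reaction the partner is `[CH:6]#[C:9]c1cccc(C#N)c1`, the 3-cyanophenyl member. In the other it is `[CH:6]#[C:9]c1ccc(OC)cc1`, the 4-methoxyphenyl member. The varied group sits directly on an atom that gains a bond: C9 is one end of C3-C9, and its neighbour C6 is the carbon that takes O5. The cyano group stands meta to C9 on its ring, the methoxy group para to C9 on its ring.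

Open points for later me. What does this swap do to the barrier? Does it touch C3-C9, the bond at C9 itself, in a different way from O5-C6? Where does the step end in each case?

Energies now: the level is ωB97M-V/def2-TZVP//B3LYP-D3(BJ)/def2-SVP in the gas phase and the energies are given in electronic energy, unless something else is named; a barrier is counted from the complex of the two partners. Going from the 4-methoxyphenyl member to the 3-cyanophenyl member lowers the barrier in electronic energy above the complex of the two partners at ωB97M-V/def2-TZVP//B3LYP-D3(BJ)/def2-SVP in the gas phase by 1.8 kcal/mol, from 31.1 kcal/mol to 29.3 kcal/mol.

On to the two transition states. The bond orders are of Wiberg's kind, in the IAO basis and the charges are IAO charges, at B3LYP-D3(BJ)/def2-SVP. The bond to ask about is C3-C9, the new bond at the carbon bearing the aryl group. Then O5-C6, the new bond one atom along. How far has each come in the two members, and what charge sits on C3, O5, C9 and C6? In the calculation, the two members are about the same in the share of its change in bond order that C3-C9 has made, the share of its change in bond order that O5-C6 has made, the charge on C3, the charge on O5, the charge on C9 and the charge on C6, all at the transition state. As for the place on the path, the transition state is early in both members.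

Now the far end of the step, the ring in the product. The reaction energy in electronic energy between the minima at the two ends of the path at ωB97M-V/def2-TZVP//B3LYP-D3(BJ)/def2-SVP in the gas phase for the 4-methoxyphenyl member, -38.5 kcal/mol, and that for the 3-cyanophenyl member, -39.5 kcal/mol, are about the same.

One more pair to note down, from the method that made the geometries. The calculation there shows a barrier of 20.3 kcal/mol in electronic energy above the complex of the two partners at B3LYP-D3(BJ)/def2-SVP in the gas phase for the 3-cyanophenyl member. Beside it stands a barrier of 22.2 kcal/mol in electronic energy above the complex of the two partners at B3LYP-D3(BJ)/def2-SVP in the gas phase for the 4-methoxyphenyl member.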